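Groups first. In the ketene `CO[CH:4]=[C:1]=O`, C4 carries a methoxy group and one hydrogen and is double-bonded to C1, and C1 is double-bonded to an oxygen that bears no label. In the partner `COC(C)=[C:5]=[O:9]`, C5 is the central carbon of the ketene unit and O9 is its oxygen; the unlabelled carbon next to C5 carries a methoxy group and a methyl group.

Written out, the two ketenes give one product: `CO[CH:4]=[C:1]=O.COC(C)=[C:5]=[O:9]>>CO/C(C)=[C:5]1/[C@H:4](OC)[C:1](=O)[O:9]1`.

The product holds a four-membered ring made of C1, C4, C5 and O9. Going round it, C4 is joined to C5, C5 to O9, O9 to C1, and C1 back to C4. Two bonds form, C4-C5 and C1-O9, and both belong to the same step.

Now the bookkeeping, atom by atom. C4 starts with a double bond to C1 and ends with four single bonds, to C5, C1, the methoxy oxygen and its hydrogen; as drawn, it is a stereocentre in the product. So C4-C1 drops to a single bond. C1 starts with two double bonds and ends with one, to the unlabelled oxygen, which stays a carbonyl oxygen; its single bonds go to C4 and O9. O9 starts with a double bond to C5 and ends with two single bonds, to C5 and C1, so C5-O9 drops to a single bond. C5 keeps its double bond to the carbon with the methyl and methoxy groups. That alkene stands outside the ring, and its geometry is defined as drawn. Every atom is formally neutral on both sides of the arrow.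

How high is the barrier to this ring closure?

Energies are electronic, at B3LYP-D3(BJ)/def2-SVP; the barrier is counted from the complex of the two partners; each number in a solvent rests on single points at the gas-phase geometries and is set against the gas phase; 0.5 kcal/mol or less counts as about the same.

For this step the calculation finds a barrier of 15.8 kcal/mol in the gas phase.

For acetonitrile, the conductor-like model lowers the barrier by 1.6 kcal/mol; SMD lowers it by 1.9 kcal/mol.

For toluene, the conductor-like model lowers the barrier by 0.8 kcal/mol; SMD lowers it by 1.1 kcal/mol.

Acetonitrile leaves the barrier 0.8 kcal/mol below where toluene leaves it, both in the conductor-like model.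

Charges are IAO charges.

The labelled atoms are C1, the central carbon of the methoxy ketene, C4, its carbon with the methoxy group and the hydrogen, C5, the central carbon of the other ketene, and O9, the oxygen of that ketene: C4-C5 and C1-O9 form, while C4-C1 and C5-O9 each drop to a single bond.

Signs aside, the labelled atoms bear about as much charge at the transition state as at the reactant end of the path.

In every 100 steps computed alike whose labelled atoms bear about as much charge, signs aside, at the transition state, acetonitrile in the conductor-like model lowers the barrier in 51, raises it in 16 and leaves it about the same in 33: this step belongs to the 51 with the lower barrier; in SMD acetonitrile lowers this step's barrier.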